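The bonds to make and break can be read from this drawing: `C/[N+:4]([CH2-:8])=[CH:6]\[C:3](C)=O.CC[C:9]#[CH:2]>>CC[C:9]1=[CH:2][CH2:8][N:4](C)[C@H:6]1[C:3](C)=O`. The step drawn here, read from left to right, is a 1,3-dipolar cycloaddition of an azomethine ylide to an alkyne. Two bonds have to be made, C6-C9 and C8-C2, and the drawing has no bond that must be broken outright. The ylide carries a positive formal charge on N4, which also bears a methyl group, and a negative formal charge on C8, a methylene end. N4 is double-bonded to C6, a carbon with one hydrogen and an acetyl group whose carbonyl carbon is C3. The alkyne is a terminal one: C2 bears one hydrogen and C9 bears an ethyl group. C6 bonds to the ethyl-bearing carbon, and the methylene end bonds to the terminal carbon. C9-C2 drops from a triple bond to a double bond, and the nitrogen-carbon double bond of the ylide is drawn single in the product. The product is a neutral molecule with no formal charges and a five-membered ring of C6, C9, C2, C8 and N4. C6 is drawn there as a stereocentre with one defined configuration. Nothing was optimised in a solvent model: the gas-phase geometries are kept, and the energy in such a model is computed on them as they are; barriers are heights above the separated molecules; the barriers told here are electronic energies, all at B3LYP-D3(BJ)/def2-SVP. This step has a barrier of 2.1 kcal/mol in the gas phase and one of 3.7 kcal/mol in a conductor-like polarizable continuum model of toluene, a shift of +1.6 kcal/mol with the change of medium. With 142 steps of this class counted, the shifts centre on a median of +1.4 kcal/mol, with eight of ten inside +1.0 kcal/mol to +1.7 kcal/mol; this step, itself counted, lies within that span. Turning to a further step of this class, add 1.4 kcal/mol to its barrier in the gas phase to estimate the one in the conductor-like model of toluene; the margin that goes with the estimate is 0.4 kcal/mol (so far does the span reach from its median); the margin is on the shift alone, not on how true the continuum model is. For the step at hand, 2.1 kcal/mol plus 1.4 kcal/mol gives 3.5 kcal/mol; in the conductor-like model of toluene the calculation finds 3.7 kcal/mol; the gap, 0.2 kcal/mol, lies inside the margin; the barrier in the gas phase, left as it is, lies 1.6 kcal/mol from the value computed in the conductor-like model of toluene.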